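Which ring of atoms carries the changing bonds in `Cl[C:7]#[N+:1][N-:4]c1ccccc1.COCC[C:9]#[CH:6]>>COCC[c:9]1[n:4](-c2ccccc2)[n:1][c:7](Cl)[cH:6]1`, and what stands on each of its atoms? The step drawn here, read from left to right, is a 1,3-dipolar cycloaddition of a nitrile imine to an alkyne. The ring runs through C7, N1, N4, C9 and C6, five atoms, three of them from one reactant and two from the other. The three-atom part is `Cl[C:7]#[N+:1][N-:4]c1ccccc1`, the nitrile imine: C7 carries a chlorine atom and is triply bonded to N1, which bears the formal positive charge, while N4 bears the formal negative charge and a phenyl group. The two-atom part is `[CH:6]#[C:9]CCOC`, a terminal alkyne: its triple bond C6-C9 has a hydrogen atom on C6 and, on C9, a two-carbon chain ending in a methoxy group. The product, `COCC[c:9]1[cH:6][c:7](Cl)[n:1][n:4]1-c1ccccc1`, is one neutral molecule, a pyrazole, and the formal charges are gone on this side. Two bonds form: C7-C6 joins the chlorine-bearing carbon to the hydrogen-bearing end of the alkyne, and N4-C9 joins the phenyl-bearing nitrogen to the chain-bearing carbon. No bond breaks as drawn. C7-N1 and C6-C9 are triple bonds in the reactants and double bonds in a Kekulé drawing of the ring. The phenyl group on N4 and the chain on C9 end up on adjacent ring atoms, with C6 and its hydrogen atom next to the chlorine-bearing C7. The two reaction energies told here are taken between the separate, relaxed molecules of the two sides, as the product side's energy less the reactant side's; the geometries, the harmonic frequencies and the energies all come from one level, B3LYP-D3(BJ)/def2-SVP in the gas phase; throughout this class two molecules become one. In electronic energy the reaction energy is -114.2 kcal/mol, with zero-point energy -108.4 kcal/mol: this step's correction comes to +5.8 kcal/mol. Zero-point energy is what vibrations hold even at absolute zero; two molecules end as one, so free motion has turned into further vibrations, and the product side holds more zero-point energy. Over all 22,029 computed steps in which two molecules become one, whatever their class, none larger than 28 non-hydrogen atoms, the corrections centre on a median of +4.5 kcal/mol, with four in five between +3.4 kcal/mol and +5.6 kcal/mol; a step of an unknown class can go by this: add 4.5 kcal/mol to its electronic reaction energy, give or take 1.1 kcal/mol. That count is mostly of cycloadditions, though, and a whole class of any kind can lie outside its margin. In this one class 384 steps are counted: median correction +5.8 kcal/mol, four fifths of them between +5.3 kcal/mol and +7.0 kcal/mol; this step's own correction lies inside that range. With the class known, add 5.8 kcal/mol to a further step's electronic reaction energy to get the one with zero-point energy, with a margin of 1.2 kcal/mol (how far that range reaches from its median); such a margin covers the correction alone and says nothing of how accurate either reaction energy is. Worked on this step, the rule by the count of molecules gives -109.7 kcal/mol; computed: -108.4 kcal/mol; 1.3 kcal/mol apart, outside the count's margin of 1.1 kcal/mol. With the class's median, -114.2 kcal/mol plus 5.8 kcal/mol, the estimate for this step, -108.4 kcal/mol, meets the computed value to the tenth; on this step the class's rule is the closer of the two.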